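I start with the drawing: `N#CC1=C(NC(=S)Nc2ccccc2)NC(=S)[N:9]2[C@@H]1CC[CH2:3]2.O=C1c2ccccc2C(=O)[N:7]1[O:8]>>N#CC1=C(NC(=S)Nc2ccccc2)NC(=S)[N:9]2[C@@H]1CC[CH:3]2.O=C1c2ccccc2C(=O)[N:7]1[OH:8]`. The substrate holds a five-membered ring that shares a bond with a six-membered ring. The five-membered ring has one nitrogen, N9. N9 also bears a thiocarbonyl carbon. C3 is the methylene carbon bonded to N9, and it carries H3. In the phthalimide oxyl, O8 is bonded to N7, and N7 stands between two carbonyl carbons.

The drawing shows a hydrogen atom transfer to the phthalimide N-oxyl radical.

H3-O8 forms. C3-H3 breaks. The drawn product has C3 as a radical carbon next to N9, and O8 carries the former H3.

Now I put my questions. Where does H3 stand between C3 and O8 at the transition state? Do the neighbouring bonds N9-C3 and N7-O8 change length, though each is drawn single on both sides? How large is the barrier, and where does the step come out?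

I take the bond that breaks. The substrate has C3-H3 at 1.09 Å at the reactant end of the path. The saddle point shows 1.26 Å for H3-O8 and 1.29 Å for C3-H3. I move to the hydroxyl group of the product, which has H3-O8 of length 0.98 Å at the product end of the path.

Now the neighbours. On the substrate side I find N9-C3 at 1.46 Å at the start of the path, N9-C3 measuring 1.40 Å at the saddle point and N9-C3 measuring 1.36 Å at the product end of the path. On the oxyl side I find N7-O8 measuring 1.25 Å at the path's start, N7-O8 measuring 1.32 Å in the transition state and N7-O8 measuring 1.36 Å at the path's end.

I turn to energy. For the numbers ahead, counting starts at the complex of the two partners, in gas-phase electronic energy. The neural network potential OrbMol v2 supplied both energies and geometries. The potential was built to copy ωB97M-V with def2-TZVPD. Every electronic energy includes a correction from a small network trained on related steps at the potential's target DFT level. I commit to the height now: the climb comes out as an activation barrier of 20.3 kcal/mol. Where the step comes out is my last question. The step closes with a 3.2 kcal/mol reaction energy from the first minimum to the last, where the products stay together as one complex. One conformer and arrangement of the partners was followed, and a lower one may exist. Zero-point energy is left out of the electronic energies, and a hydrogen moves in this step. The drawing leaves out a hydrogen bond from the former H3 to a sulfur (two bonds from N9), present at the end.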